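Student: How do I work out what happens in this fragmentation, and how high is the hill?

The problem is this. Consider the reaction `[H]/N=[N:3]/[N:9]=[C:7](/N)[O:2]C>>[H]/N=[N:3]/[O:2]C.N[C:7]#[N:9]`, in which one chain gives two molecules. Unless something else is named, an energy here is an electronic energy at B3LYP-D3/TZVP in the gas phase, and a barrier is counted from the reactant as the data set optimised it on its own. Bond orders and charges are ours, at B3LYP-D3(BJ)/def2-SVP on the geometries of the RGD1 data set; the energies are that set's own, at B3LYP-D3/TZVP; the set assigned the saddle point to this reaction with a trained classifier, and it reports no path followed from it at a DFT level. Wanted are the barrier and the three distances of the forming and breaking bonds at the transition state.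

Let us begin with the drawn structures. In the reactant, N3 is bonded to N9, N9 is double-bonded to C7, and C7 carries an amino group and the methoxy oxygen O2. In the products, O2 with its methyl group sits on N3, while C7 and N9 are left with the amino group as a molecule of their own. So the bookkeeping is short. O2-N3 forms. N9-N3 breaks. C7-O2 breaks. C7-N9, drawn double in the reactant, rises to a triple bond in the product.

What kind of transition state does that ask for? The four atoms O2, N3, N9 and C7 are joined in a loop by the bonds that change, so the reacting atoms form a ring of four atoms, and the methoxy group is handed from C7 to N3 across it.

How wide is that ring at the saddle point? The calculation gives O2-N3 at 2.06 Å and N9-N3 at 2.24 Å and C7-O2 at 1.84 Å at the transition state.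

How far has each bond changed there? For this we need a measure: the bond orders are of Wiberg's kind, in the IAO basis and the charges are IAO charges, at B3LYP-D3(BJ)/def2-SVP on the data set's geometries. The ring shows an O2-N3 bond order of 0.35 at the transition state, an N9-N3 bond order of 0.23 and a C7-O2 bond order of 0.39. The fourth edge of the ring has a C7-N9 bond order of 2.33. As shares of the whole change: O2-N3 stands at 33% of its change in bond order, N9-N3 stands at 79% of its change in bond order, and C7-O2 stands at 62% of its change in bond order. How does the new bond stand against the two breaking ones? N9-N3 is further along than O2-N3 at the transition state, and C7-O2 is further along than O2-N3 at the transition state. On the average of the three, the three forming and breaking bonds have made 58% of their change in bond order on average at the transition state, and this is a central transition state.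

Where does the charge sit in such a ring? The calculation gives O2 with a charge of -0.48 e at the transition state and C7 with a charge of 0.31 e, and on the nitrogen side N9 with a charge of -0.44 e and N3 with a charge of 0.17 e.

Now to your hill. How high is it? The calculation gives a barrier in electronic energy at B3LYP-D3/TZVP in the gas phase (above the reactant as the data set optimised it on its own) that comes to 65.1 kcal/mol. And where do the two products lie? The calculation gives a 24.0 kcal/mol reaction energy in electronic energy at B3LYP-D3/TZVP in the gas phase (between the molecules of the two sides, each as the data set optimised it on its own). For the back reaction, in which the two molecules rebuild the chain, it gives a reverse barrier in electronic energy at B3LYP-D3/TZVP in the gas phase (above the separate products, each as the data set optimised it on its own) that comes to 41.1 kcal/mol.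

In short: a barrier of 65.1 kcal/mol in electronic energy at B3LYP-D3/TZVP in the gas phase (above the reactant as the data set optimised it on its own); O2-N3 at 2.06 Å and N9-N3 at 2.24 Å and C7-O2 at 1.84 Å at the transition state.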